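Which groups sit on the reacting atoms? In the reactant `[H]/N=[C:8](/[C:7](N)=[CH:1]\O)[CH2:2]O` the imine carbon C8 carries the hydroxymethyl carbon C2 and is bonded to C7. C7 bears an amino group and is drawn with a double bond to C1, which carries a hydroxyl group and one hydrogen.

Which bonds have to change? The product is `N=[C:8]=[C:7](N)[CH:1](O)[CH2:2]O`. Between the two drawings C2-C8 breaks and C2-C1 forms. C7-C1 drops to a single bond, and C7-C8 rises to a double bond. In the product C8 therefore holds two cumulated double bonds, one to nitrogen and one to C7, and C1 is a saturated carbon with a hydroxyl group. The four reacting atoms C2, C8, C7 and C1 make up a four-membered ring at the saddle point.

What would one expect from the drawings alone? The forecaster reasoned, mistakenly, that a thermal shift of a plain alkyl carbon across three atoms has no symmetry-allowed arrangement open to it (a suprafacial shift with inversion at the migrating carbon is allowed). It pictured C2 bridging the two termini with partial bonds to both, and it expected both of them to be stretched beyond ordinary single bonds. The forecaster thought, probably wrongly, that the imine nitrogen on C8 could take up the electron pair left when C2 departs (that pair would lie in the plane of the imine, orthogonal to its π bond). On that premise the departure should be the better stabilised part of the event, so the forecaster expected the breaking bond to be further along than the forming one, and it expected the forming contact to be the longer of the two. For the barrier the forecaster judged such shifts intrinsically expensive. It also reasoned that the amino group on C7 and the hydroxyl group on C1 would push electron density toward C1 and ease the attack on C2, which would keep the cost from going higher; it was mistaken about the hydroxyl group, which as a π donor pushes density toward C7.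

How long are the two partial bonds at the saddle point? The calculation gives C2-C1 at 2.43 Å and C2-C8 at 2.35 Å at the transition state. On the forming contact: the forecast of 2.18 Å for C2-C1 came out 0.25 Å too short. On the breaking one: the forecast of 2.12 Å for C2-C8 came out 0.23 Å too short.

How far has each bond changed there? A word on terms: by bond order is meant the Wiberg bond order in the IAO basis, by charge the IAO charge, at B3LYP-D3(BJ)/def2-SVP on the data set's geometries. The calculation gives C2-C1 with a bond order of 0.34 at the transition state and C2-C8 with a bond order of 0.33. On each bond's share of its change: C2-C1 stands at 35% of its change in bond order, and C2-C8 stands at 66% of its change in bond order. On the two changing bonds: the blind forecast that C2-C8 would be further along than C2-C1 at the transition state holds: C2-C8 is further along than C2-C1 at the transition state. The two bonds of the frame appear as C7-C8 with a bond order of 1.41 at the transition state and C7-C1 with a bond order of 1.23.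

Which side does the saddle point look like? For the pair of bonds at C2, on average the two forming and breaking bonds stand at 51% of their change in bond order, and the transition state is central.

How is the charge spread over the bridge? The calculation puts -0.16 e on C2 at the transition state, with 0.07 e on C8 and 0.06 e on C1.

How high is the barrier? On the convention for the energies: what follows is electronic energy at B3LYP-D3/TZVP in the gas phase wherever nothing else is named, with each barrier counted from the reactant as the data set optimised it on its own. The energies are the RGD1 data set's own, at B3LYP-D3/TZVP; the set assigned the saddle point to this reaction with a trained classifier and reports no path followed from it at a DFT level; bond orders and charges are ours, at B3LYP-D3(BJ)/def2-SVP on the data set's geometries. For this shift the calculation gives a barrier in electronic energy at B3LYP-D3/TZVP in the gas phase (above the reactant as the data set optimised it on its own) that comes to 93.5 kcal/mol. On that height: the blind forecast of 48.0 kcal/mol for the barrier in electronic energy at B3LYP-D3/TZVP in the gas phase (above the reactant as the data set optimised it on its own) came out 45.5 kcal/mol too low.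

How do the two sides compare? The calculation gives a reaction energy of 22.8 kcal/mol in electronic energy at B3LYP-D3/TZVP in the gas phase (between the molecules of the two sides, each as the data set optimised it on its own). For the back reaction it gives a reverse barrier of 70.8 kcal/mol in electronic energy at B3LYP-D3/TZVP in the gas phase (above the product as the data set optimised it on its own).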